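Student: Which bonds have to change when this aryl azide meets this alkyne, and what happens to them along the way?

Tutor: Take the reaction as drawn, `Clc1ccc([N:7]=[N+:8]=[N-:6])cc1.COC(=O)C[C:9]#[CH:1]>>COC(=O)C[c:9]1[n:7](-c2ccc(Cl)cc2)[n:8][n:6][cH:1]1`. Two bonds have to be made, N7-C9 and N6-C1, and none is drawn as breaking. Read the atoms off the labels. The azide is a chain of three nitrogens: N7 carries the chlorine-bearing benzene ring, N8 sits in the middle with the formal positive charge, and N6 stands at the open end with the formal negative charge. The alkyne has C9 and C1 joined by a triple bond; C1 carries the hydrogen, and C9 carries the methylene group that leads on to the methyl ester. Each end of the nitrogen chain meets one alkyne carbon: N7 goes to C9, and N6 goes to C1. The product as drawn has a five-membered ring of three nitrogens and two carbons. The aryl group stands on a ring nitrogen, next to the ring carbon with the ester arm, and the other ring carbon keeps its hydrogen. N8-N6 and C9-C1 end up inside the new ring.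

As drawn, from left to right, this step is a 1,3-dipolar cycloaddition of an azide to an alkyne.

Now we follow the path, and two conventions come with it. Unless the sentence names something else, read every energy as electronic energy at B3LYP-D3(BJ)/def2-SVP in the gas phase and every barrier as measured from the complex of the two partners. The charges are IAO charges and the bond orders are of Wiberg's kind, in the IAO basis.

Along the path the bonds change in one stage. The atoms to watch are N7 and C9 on one side, N6 and C1 on the other. Where does the transition state lie? The transition state comes at 29% of the stretch of the path in which the bonds change. Look at N7-C9 and N6-C1 there: the point at 29% of the stretch of the path in which the bonds change has an electronic energy at B3LYP-D3(BJ)/def2-SVP in the gas phase of 20.9 kcal/mol above the complex of the two partners, with 2.25 Å for N7-C9 (bond order 0.25), 2.09 Å for N6-C1 (0.34).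

How high is the climb to it? In the calculation the climb comes out as a 20.9 kcal/mol barrier at B3LYP-D3(BJ)/def2-SVP in the gas phase, in electronic energy, above the complex of the two partners. Beside it stands a 24.8 kcal/mol barrier at ωB97M-V/def2-TZVP//B3LYP-D3(BJ)/def2-SVP in the gas phase, in electronic energy, above the complex of the two partners.

How far have the two forming bonds moved in bond order at that point? The two forming bonds have made 23% of their change in bond order at the transition state, on average: by that measure (under 40% early, over 60% late) it is early; where it lies on the way, in per cent of the stretch, is another measure.

Now look again at N7-C9 and N6-C1: the point at 96% of the stretch of the path in which the bonds change has an electronic energy at B3LYP-D3(BJ)/def2-SVP in the gas phase of 48.9 kcal/mol below the complex of the two partners, with 1.49 Å for N7-C9 (bond order 1.12), 1.39 Å for N6-C1 (1.26).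

At 96% of that stretch the path is not yet at its end: the energy there lies 13.1 kcal/mol above the minimum at the product end of the path. The calculation gives a reaction energy of -62.0 kcal/mol at B3LYP-D3(BJ)/def2-SVP in the gas phase, in electronic energy, between the minima at the two ends of the path.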